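Reading `C[C:8]([CH3:3])=[CH:7][N-:9][N+:6]#[C:5]c1ccco1>>C[C:8](=[CH2:3])/[CH:7]=[N:9]\[N:6]=[CH:5]\c1ccco1`, the bond to be made is H3-C5 and the bond to be broken is H3-C3.

The step drawn here, read from left to right, is a [1,6] shift of hydrogen from a methyl group, cis to the dipole on the far carbon of the vinyl group, to the nitrile carbon of an N-vinyl nitrile imine, giving an azine. This shift is one of two rival steps of this nitrile imine, and this calculation does not show it to beat the other, ring closure to a 4H-pyrazole.

What is the starting molecule? It is the nitrile imine, with an open chain that runs through C7, N9, N6 and C5. N9 carries the formal negative charge and N6 the formal positive charge. N6-C5 is drawn as a triple bond. C7 carries one hydrogen and is double-bonded to C8.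

What sits at the reacting atoms? C3 is the carbon of a methyl group on C8, and C8 carries a second methyl group. C5 carries a furan ring, joined through the ring carbon next to the oxygen.

What does the drawing of the product require? H3 passes from C3 to C5. C3-C8 rises to a double bond, which makes C3 a methylene end. C8-C7 drops to a single bond. C7-N9 rises to a double bond. N6-C5 drops to a double bond. The azine carries no formal charges.

Every barrier here is an electronic energy at B3LYP-D3(BJ)/def2-SVP; the geometries are those optimised in the gas phase, and a solvent model enters by single-point energies on them; barriers are heights above the reactant at its lowest located minimum. For this step the calculation gives a barrier of 25.6 kcal/mol in the gas phase and of 24.9 kcal/mol in a conductor-like polarizable continuum model of toluene, a shift of -0.7 kcal/mol with the change of medium. Taking the 99 counted steps of the class together, the shifts centre on a median of -0.3 kcal/mol, with eight of ten inside -0.5 kcal/mol to -0.1 kcal/mol; this step belongs to those counted and lies below that span. Turning to a further step of this class, the barrier in the gas phase less 0.3 kcal/mol serves as the estimate of the one in the conductor-like model of toluene; that estimate has a margin of 0.2 kcal/mol, the farthest that the span runs from its median; the margin is on the shift alone, not on how true the continuum model is; the margin of this class is larger than half of its median shift (0.2 kcal/mol against 0.3 kcal/mol): in eight of ten counted steps the barrier shifts the same way, by -0.5 kcal/mol at one end and -0.1 kcal/mol at the other, so the class gives the direction and not the size. Taking this step as the case, 25.6 kcal/mol less 0.3 kcal/mol is 25.3 kcal/mol, and the calculation in the conductor-like model of toluene has 24.9 kcal/mol, so that 0.4 kcal/mol lies between the two, outside the margin; with nothing taken off the gap would be 0.7 kcal/mol.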